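The bonds at issue in `COC(C[CH2:4]N1C=CC(C=C1)(C)C)=O.c1c2C([N:2]([O:6])C(=O)c2ccc1)=O>>[CH:4](N1C=CC(C=C1)(C)C)CC(OC)=O.[OH:6][N:2]1C(c2c(C1=O)cccc2)=O` are C4-H4, which breaks, and H4-O6, which forms. The drawing shows a hydrogen atom transfer to the phthalimide N-oxyl radical. C4 carries H4 and a second hydrogen, and it stands between a ring nitrogen and a methylene group that bears the methyl ester. That nitrogen belongs to a six-membered ring with two carbon-carbon double bonds and a carbon bearing two methyl groups. In the phthalimide oxyl, O6 is bonded to N2, and N2 is joined to two carbonyl carbons.

How long is the bond that has to break in the substrate? In the substrate, the computation returns a C4-H4 distance of 1.09 Å at the reactant end of the path. Then the transition state: how long are C4-H4 and H4-O6 there? The computed structure has H4-O6 of length 1.29 Å and C4-H4 at 1.28 Å at the saddle. What length does the new bond take in the product? The optimised geometry places H4-O6 at 0.99 Å at the product end of the path. N2-O6 is attached to the oxygen that receives H4. What length does it take in each of the three structures? Side by side, the computation yields an N2-O6 distance of 1.25 Å at the path's start, N2-O6 at 1.32 Å at the saddle point and N2-O6 at 1.36 Å at the product end.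

How high is the barrier, and where does the step finish? The origin of the coordinates and energies is a neural network potential, OrbMol v2. The potential was trained to match ωB97M-V/def2-TZVPD. A small network taught on like steps at the potential's target DFT level corrected the electronic energies. For the energies, counting starts at the complex of the two partners, with gas-phase electronic energy. The step has a 13.8 kcal/mol barrier. For the products, the computation gives an energy of reaction of 6.0 kcal/mol from the first minimum to the last, the products lying together as one complex. The barrier starts from one arrangement and conformer of the partners, and a lower one is not ruled out. The electronic energies contain no zero-point energy, while a hydrogen moves in this step.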